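Let us put the step on the board: `n1ccc(cc1)C(=O)N/N=C/c1cc(OC)c([c:2]c1OC[CH:6]=[CH2:1])O>>c1([c:2]2[C@@H:6]([CH2:1])COc2c(/C=N/NC(c2ccncc2)=O)cc1OC)O`. We read the neighbours of the reacting atoms off the drawing. C2 is a ring carbon with an open valence, flanked on one side by the ring carbon bearing the hydroxyl group and on the other by the ring carbon bearing the allyl ether oxygen. That oxygen holds a methylene group, and this methylene is attached to C6, the inner alkene carbon. C1 is the terminal methylene of the same double bond. The drawing shows a five-membered ring closure by an aryl radical on an allyl group. One bond forms as drawn, C6-C2, and none breaks. C1-C6 falls to a single bond, and C1 carries the open valence in the product. Now the questions for the saddle point. How far apart are C6 and C2 there? Has C1-C6 stretched? The calculation finds a C6-C2 separation of 2.33 Å at the saddle point, with C1-C6 at 1.34 Å at the transition state. Beside these we set C1-C6 measuring 1.32 Å at the start of the path. The opposite side of the step shows C6-C2 measuring 1.52 Å at the path's end and C1-C6 measuring 1.48 Å in the path's last minimum. Now to energies: numbers mean gas-phase free energy (298 K, 1 atm, low modes treated after Grimme), counted from the path's first minimum. A neural network potential named OrbMol v2 provided both energies and geometries. How high is the barrier? The calculation yields a 2.4 kcal/mol barrier. Where does the step finish? Our computed balance for it is a -35.0 kcal/mol reaction energy, from one end of the path to the other. One starting conformer underlies the barrier. The potential stands in for ωB97M-V with def2-TZVPD.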